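`O=[C:5]1[CH:3]=[CH:8][C@H:1]1Oc1ccccc1>>O=[C:5]=[CH:3]/[CH:8]=[CH:1]\Oc1ccccc1`

`C[Si](C)(C)[C@@H:1]1[CH:8]=[CH:3][C:5]1=O>>C[Si](C)(C)/[CH:1]=[CH:8]\[CH:3]=[C:5]=O`

The pair shown is made of two reactions of a single class: from left to right as drawn, an electrocyclic ring opening of a cyclobutenone to a vinylketene each time.

The single change between the two structures is the group on C1: a phenoxy group, bound through its oxygen atom, in the phenoxy member, and a trimethylsilyl group, bound through its silicon atom, in the trimethylsilyl member. On the left-hand side of each reaction stands a cyclobutenone, a four-membered carbocycle with a ring carbonyl group and one ring double bond. On the right-hand side stands a vinylketene, an open chain. The labels run alike in both members. On the left, C5 bears the carbonyl oxygen, C3 and C8 share the ring double bond, and C1 links C8 to C5. C5-C1 breaks, and the right-hand side has no bond between atoms that were unbonded on the left. C5-C3 rises to a double bond, and C5 becomes the central carbon of the ketene unit. C8-C1 rises to a double bond. C3-C8 drops to a single bond. The changed group stands directly on C1 on both sides: on the left, on the saturated ring carbon that holds C5-C1; on the right, on the terminal carbon of the chain, at the end opposite the ketene unit.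

The structures of reactants and products were optimised once, in the gas phase, and both media use them; what is compared throughout is the electronic reaction energy at B3LYP-D3(BJ)/def2-SVP; for both members the reaction energy is taken between the reactant and the product, each at its lowest located minimum, right-hand side less left-hand side; two reaction energies within 1.0 kcal/mol of each other are too close to call; otherwise the more negative one is named as the lower.

For the reaction energy in the gas phase the calculation returns -10.1 kcal/mol for the phenoxy member and -4.9 kcal/mol for the trimethylsilyl member; the two differ by 5.2 kcal/mol, with the phenoxy member the lower.

Taken in a conductor-like polarizable continuum model of acetonitrile, the reaction energy is -8.4 kcal/mol in the phenoxy member's case and -3.4 kcal/mol in the trimethylsilyl member's; the difference comes to 5.0 kcal/mol, and the lower value belongs to the phenoxy member.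

The difference, the trimethylsilyl member's reaction energy less the phenoxy member's, is what a formal exchange would cost or give: the trimethylsilyl member's reaction forwards together with the phenoxy member's backwards.

The step from the gas phase to the conductor-like model of acetonitrile changes the reaction energy of the phenoxy member by +1.7 kcal/mol and that of the trimethylsilyl member by +1.5 kcal/mol; that takes the difference from +5.2 kcal/mol to +5.0 kcal/mol: a change of 0.2 kcal/mol.

For 275 pairs from 256 reactions of the class, this change of medium shifts a reaction energy by 1.8 kcal/mol and the difference within a pair by 0.5 kcal/mol, median sizes; in eight pairs out of ten the difference changes by at most 1.0 kcal/mol; for the 198 pairs that can be ranked in the gas phase, the ranking in the conductor-like model of acetonitrile is the same in 184, reversed in none and too close to call in 14; that count includes this pair.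

In the case of one more pair from this class, take the difference as it stands in the gas phase and use that value in the conductor-like model of acetonitrile: eight pairs out of ten stay within 1.0 kcal/mol; the lower member stays the lower in 184 of 198 pairs that can be ranked; one reaction energy alone shifts by 1.8 kcal/mol in the median, at least double the 0.5 kcal/mol of a difference; agreement between the two settings is counted; the accuracy of the continuum model is a separate matter.

In this pair the difference changes by 0.2 kcal/mol, within the rule's 1.0 kcal/mol; the ranking is the same both times: the phenoxy member lies lower in the gas phase and in the conductor-like model of acetonitrile.

How often such an estimate holds was counted on some computed cases of the class; for further cases it may hold less often.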